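Two bonds have to form and two have to break in `C1COC([CH2:7][OH:6])O1.C1CC1[CH:8]=[O:9]>>C1COC([CH:7]=[O:6])O1.C1CC1[CH2:8][OH:9]`: H7-C8 and H6-O9 are the new bonds, while H7-C7 and O6-H6 are lost. Let us go through the left side slowly. In `[OH:6][CH2:7]C1OCCO1`, C7 is a methylene carbon attached to the ring carbon that lies between the two oxygens of a five-membered ring; C7 carries O6 and H7, and O6 carries H6. In `[O:9]=[CH:8]C1CC1`, a three-membered carbon ring carries C8, and C8 is double-bonded to O9. Now the right side. In `[O:6]=[CH:7]C1OCCO1`, the five-membered ring is still there and C7 is double-bonded to O6. In `[OH:9][CH2:8]C1CC1`, the three-membered ring is still there, C8 carries the former H7 and O9 carries the former H6. So H7 travels from C7 to C8, and H6 travels from O6 to O9. On the drawing, C7-O6 rises to a double bond and C8-O9 drops to a single bond. Both rings stand unchanged on the two sides of the arrow, so we can keep our eyes on these six atoms.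

The step drawn here, read from left to right, is an uncatalysed transfer of two hydrogens from an alcohol to a carbonyl group.

We need two conventions on the board. What follows is electronic energy at B3LYP-D3(BJ)/def2-SVP in the gas phase, with each barrier counted from the complex of the two partners, wherever nothing else is named. By bond order is meant the Wiberg bond order in the IAO basis.

Let us look at the two travelling hydrogens, H7 and H6, between their old and new partners. 1% into the stretch of the path in which the bonds change, the electronic energy at B3LYP-D3(BJ)/def2-SVP in the gas phase stands at 10.9 kcal/mol above the complex of the two partners; H7-C8 is 1.87 Å long (bond order 0.06), H6-O9 is 1.62 Å long (0.11), H7-C7 is 1.10 Å long (0.88), O6-H6 is 0.98 Å long (0.76).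

Where does the transition state lie? The transition state comes at 48% of the stretch of the path in which the bonds change. How far have the bond changes come at that point? Judged by how far the bond changes have come at the transition state, 52% on average (under 40% early, over 60% late), the transition state is central; the per cent of the stretch says where it lies on the way, which is another measure. The path runs in one stage.

Now we follow H7 between C7 and C8, and H6 between O6 and O9, once more. 49% into the stretch of the path in which the bonds change, the electronic energy at B3LYP-D3(BJ)/def2-SVP in the gas phase stands at 31.0 kcal/mol above the complex of the two partners; H7-C8 is 1.32 Å long (bond order 0.50), H6-O9 is 1.12 Å long (0.53), H7-C7 is 1.36 Å long (0.42), O6-H6 is 1.28 Å long (0.35). The point at 49% of that stretch is not the path's end: its energy stands 22.7 kcal/mol above the minimum at the product end of the path. In the calculation, the step has an 8.3 kcal/mol reaction energy between the minima at the two ends of the path, in electronic energy at B3LYP-D3(BJ)/def2-SVP in the gas phase.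

How high is the barrier of this step? The climb comes out as a barrier of 31.3 kcal/mol above the complex of the two partners, in electronic energy at B3LYP-D3(BJ)/def2-SVP in the gas phase, next to a barrier of 36.0 kcal/mol above the complex of the two partners, in electronic energy at ωB97M-V/def2-TZVP//B3LYP-D3(BJ)/def2-SVP in the gas phase.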